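What could the forecaster see, and what could it not? It saw the structures, the bonds that change, the level and the medium, and it saw no number of the calculation. The step is drawn as `CC[N+:4](=[CH2:6])[O-:7].CC[CH:8]=[C:9](C)C>>CC[N:4]1[CH2:6][C:9](C)(C)[C@H:8](CC)[O:7]1`. As drawn, from left to right, this step is a 1,3-dipolar cycloaddition of a nitrone to an alkene. Partner A is `[CH2:6]=[N+:4]([O-:7])CC`, which bears N4, C6 and O7, and partner B is `CC[CH:8]=[C:9](C)C`, which bears C8 and C9. N4 carries an ethyl group and is bound to both C6 and O7. C8 carries an ethyl group and one hydrogen, while C9 carries two methyl groups. Two bonds form, C6-C9 and O7-C8, and a ring of five atoms closes through N4.

What could be reasoned from that alone? The forecaster pictured a single transition state with both new bonds partly made. The forecaster reasoned that the two methyl groups on C9 would resist the approach of C6, so C6-C9 should be the longer and less developed of the two bonds. The forecaster concluded that O7 would close further on C8, with an ethyl group alone to meet there. The transition state should be of the usual central type. As for the height, the forecaster reasoned that a bimolecular start from a loosely bound complex would carry an entropic price. It expected a further price for bringing a trisubstituted alkene against the nitrone and for making C9 a quaternary centre. It concluded that the barrier should stand clearly above that of a simple terminal alkene.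

Now the calculation, and its terms have to be known before any height can be weighed. The level is ωB97M-V/def2-TZVP//B3LYP-D3(BJ)/def2-SVP in the gas phase, the energies are given in free energy (low modes after Grimme, 1 M) and a barrier is counted from the complex of the two partners, unless something else is named.

What does it take to bend both partners into the shape of the saddle point, and what do they get back from each other? The 14.9 kcal/mol of electronic energy to distort partner A, the 11.7 kcal/mol of electronic energy to distort partner B and the electronic interaction energy of -18.1 kcal/mol between them add up to the barrier of 8.5 kcal/mol in electronic energy above the separated molecules at B3LYP-D3(BJ)/def2-SVP in the gas phase. One height is still open. The calculation arrives at a barrier that comes to 21.4 kcal/mol above the complex of the two partners, in free energy (low modes after Grimme, 1 M) at ωB97M-V/def2-TZVP//B3LYP-D3(BJ)/def2-SVP in the gas phase. The blind forecast of 30.0 kcal/mol for the barrier in free energy (low modes after Grimme, 1 M) above the complex of the two partners at ωB97M-V/def2-TZVP//B3LYP-D3(BJ)/def2-SVP in the gas phase came out 8.6 kcal/mol too high.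

What lies at the end of the climb? Next comes a -23.2 kcal/mol reaction energy between the minima at the two ends of the path, in free energy (low modes after Grimme, 1 M) at ωB97M-V/def2-TZVP//B3LYP-D3(BJ)/def2-SVP in the gas phase. And which pair of frontier orbitals lies closer? The gap from the HOMO of partner A to the LUMO of partner B at B3LYP-D3(BJ)/def2-SVP, 6.7 eV, is larger than the gap from the HOMO of partner B to the LUMO of partner A at B3LYP-D3(BJ)/def2-SVP, 5.7 eV.

Is there one saddle point on the way, or is a stop needed somewhere along the path? Along the path the bonds change in one stage, and the transition state has a single imaginary frequency of 396i cm-1. What moves in that mode? C6-C9 makes up 65% of the stretching of the two forming bonds in the imaginary mode, and O7-C8 makes up 35% of the stretching of the two forming bonds in the imaginary mode.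

How far apart do the carbon ends stand at the saddle point? The optimised structure has a C6-C9 distance of 2.14 Å at the transition state. The forecast of 2.35 Å for C6-C9 came out 0.21 Å too long. And the oxygen end? The same structure holds an O7-C8 distance of 2.17 Å, and the forecast of 2.10 Å for O7-C8 came out 0.07 Å too short, which counts as a hit. For scale, the finished ring has a C6-C9 distance of 1.57 Å at the product end of the path and an O7-C8 distance of 1.43 Å.

Lengths alone do not say how much bonding is present, so two further measures have to be defined. The charges are IAO charges and the bond orders are of Wiberg's kind, in the IAO basis, at B3LYP-D3(BJ)/def2-SVP. How does charge sit on two of the reacting carbon atoms? On C6 the calculation has -0.27 e on C6 at the reactant end of the path and -0.19 e on C6 at the transition state. On C8 it has -0.17 e on C8 at the reactant end of the path and -0.07 e on C8 at the transition state.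

What of the bonds themselves? The new links show C6-C9 with a bond order of 0.40 and O7-C8 with a bond order of 0.33. The bonds already present in the partners carry C6-N4 with a bond order of 1.35, C9-C8 with a bond order of 1.45 and N4-O7 with a bond order of 1.21. How far have the new links come on their way to the product? C6-C9 has made 42% of its change in bond order, and O7-C8 has made 35% of its change in bond order. By this measure, the forecast that C6-C9 would be the less developed of the two bonds does not hold. The two forming bonds have made 38% of their change in bond order on average. On the look of the transition state as a whole, the blind forecast that the transition state would be central does not hold: this is an early transition state.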